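`C=C/[CH:2]=[N+:7](\C)[CH2-:1].C/[CH:4]=[CH:9]/CC#N`

In both reactions the alkene partner is the same, `C/[CH:4]=[CH:9]/CC#N`, and so is the core of the dipole: a methylene end C1, a nitrogen N7 that bears a methyl group, and a carbon C2 joined to N7 by a double bond as drawn. In the alkene, C4 carries the methyl group and C9 the cyanomethyl group. The vinyl case is drawn as `C=C/[CH:2]=[N+:7](\C)[CH2-:1].C/[CH:4]=[CH:9]/CC#N>>C=C[C@H:2]1[N:7](C)[CH2:1][C@H:9](CC#N)[C@H:4]1C`. Two bonds form, C2-C4 and C1-C9, and they close a five-membered ring that holds N7, while C4-C9 and C2-N7 each drop to a single bond.

The one change is the group on C2: vinyl in `C=C/[CH:2]=[N+:7](/[CH2-:1])C`, acetyl in `[CH2-:1]/[N+:7](C)=[CH:2]/C(C)=O`. C2 is one of the atoms that take a new bond in the step: the varied group sits directly on a reacting atom. What does this exchange do to the barrier? Does the bond at C2 respond, or the bond at the methylene end of the dipole? What happens to the charges on the reacting carbons, and where does each reaction end?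

For the energies, the setting, unless another is named: electronic energy, ωB97M-V/def2-TZVP//B3LYP-D3(BJ)/def2-SVP, the gas phase, with a barrier measured from the separated molecules. In the calculation, from the vinyl member to the acetyl member the barrier in electronic energy above the separated molecules at ωB97M-V/def2-TZVP//B3LYP-D3(BJ)/def2-SVP in the gas phase goes up by 4.8 kcal/mol, from -0.2 kcal/mol to 4.6 kcal/mol.

Now the two transition states. Each is endo, with methyl as the reference group on the alkene, and the acetyl member has its carbonyl group s-cis. Charges are IAO charges and bond orders are Wiberg bond orders in the IAO basis, at B3LYP-D3(BJ)/def2-SVP. The bond to ask about next is C2-C4, the one that starts at the changed atom. Here the two members are about the same in the C2-C4 distance and the charge on C9, all at the transition state. The other forming bond, C1-C9, lies at the methylene end of the dipole, and for this bond C1-C9 at the transition state of the vinyl member, 2.36 Å, is longer than that bond at the transition state of the acetyl member, 2.26 Å.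

How do the two bonds stand within each member? In the vinyl member, C1-C9 at the transition state of the vinyl member, 2.36 Å, is shorter than C2-C4, 2.45 Å, and in terms of progress C1-C9 and C2-C4 are about equally far along at the transition state of the vinyl member. In the acetyl member, C1-C9 at the transition state of the acetyl member, 2.26 Å, is shorter than C2-C4, 2.44 Å. On the position along the path, the transition state is early in both members.

Next come the reacting carbons. At C2, the atom that bears the varied group, the charge on C2 at the transition state of the acetyl member, -0.16 e, is more negative than that at the transition state of the vinyl member, -0.11 e. At C4, which meets C2 in the step, the charge on C4 at the transition state of the acetyl member, -0.13 e, is more positive than that at the transition state of the vinyl member, -0.16 e. Looking to the product side, the reaction energy in electronic energy between the separate, relaxed molecules of the two sides at ωB97M-V/def2-TZVP//B3LYP-D3(BJ)/def2-SVP in the gas phase for the acetyl member, -60.1 kcal/mol, is higher than that for the vinyl member, -68.4 kcal/mol.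

One reacting carbon remains, the methylene end of the dipole. At this atom, the charge on C1 at the transition state of the acetyl member, -0.21 e, is more positive than that at the transition state of the vinyl member, -0.27 e. Does the charge on C1 at the transition state go along with the barrier in this pair?

In this pair the lower barrier in electronic energy above the separated molecules at ωB97M-V/def2-TZVP//B3LYP-D3(BJ)/def2-SVP in the gas phase goes with the more negative charge on C1 at the transition state.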